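`COC(=O)[N-:5][N+:9](C)=[CH2:7].CN(C)[CH:6]=[CH2:8]`

I start with what is drawn. C7 is a bare methylene end, bonded to N9. N9 carries a methyl group and a formal positive charge. N5 stands next to N9, carries the ester group and bears the formal negative charge. In the other partner, C6 carries the dimethylamino group and C8 is a bare methylene end.

I write the step down: `COC(=O)[N-:5][N+:9](C)=[CH2:7].CN(C)[CH:6]=[CH2:8]>>COC(=O)[N:5]1[N:9](C)[CH2:7][CH2:8][C@@H:6]1N(C)C`.

The step drawn here, read from left to right, is a 1,3-dipolar cycloaddition of an azomethine imine to an alkene.

I read the changes off the drawing. Two bonds form: C7-C8 and N5-C6. C7-N9 drops to a single bond, and C8-C6 drops to a single bond. The product holds a five-membered ring. I follow the exo transition state.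

How high is the climb? From the structures, a dipole built on a bare methylene carbon should be reactive. The forecaster thought the ester group on N5 would add some cost to the climb. What about the whole step? The forecaster reasoned that two pi bonds would become two sigma bonds in a new ring. It expected the lost delocalization of the dipole and the lost conjugation of the alkene to take back part of that gain.

Now I need numbers, so I fix my terms: the level is ωB97M-V/def2-TZVP//B3LYP-D3(BJ)/def2-SVP in the gas phase, the energies are given in electronic energy and a barrier is counted from the separated molecules, unless something else is named. The saddle point carries a 1.6 kcal/mol barrier at ωB97M-V/def2-TZVP//B3LYP-D3(BJ)/def2-SVP in the gas phase, in electronic energy, above the separated molecules. A second starting point gives a 5.0 kcal/mol barrier at ωB97M-V/def2-TZVP//B3LYP-D3(BJ)/def2-SVP in the gas phase, in electronic energy, above the complex of the two partners. As to the climb, the blind forecast of 12.0 kcal/mol for the barrier in electronic energy above the separated molecules at ωB97M-V/def2-TZVP//B3LYP-D3(BJ)/def2-SVP in the gas phase proved 10.4 kcal/mol too high.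

I keep the saddle point and change the kind of energy, one move at a time. Zero-point energy comes next, and I write down a 3.0 kcal/mol barrier at ωB97M-V/def2-TZVP//B3LYP-D3(BJ)/def2-SVP in the gas phase, in electronic energy with zero-point energy, above the separated molecules. Enthalpy gives a 2.6 kcal/mol barrier at ωB97M-V/def2-TZVP//B3LYP-D3(BJ)/def2-SVP in the gas phase, in enthalpy, above the separated molecules. With free energy I arrive at a 15.9 kcal/mol barrier at ωB97M-V/def2-TZVP//B3LYP-D3(BJ)/def2-SVP in the gas phase, in free energy (harmonic, 1 atm), above the separated molecules.

The low modes need a word. Grimme's treatment gives each vibration an entropy between that of a harmonic oscillator and that of a free rotor, the softer the vibration the closer to the rotor, while zero-point energy and enthalpy stay harmonic. With that treatment I commit to a 16.4 kcal/mol barrier at ωB97M-V/def2-TZVP//B3LYP-D3(BJ)/def2-SVP in the gas phase, in free energy (low modes after Grimme, 1 atm), above the separated molecules.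

The standard state is my last choice. Changing it, I have a 14.0 kcal/mol barrier at ωB97M-V/def2-TZVP//B3LYP-D3(BJ)/def2-SVP in the gas phase, in free energy (harmonic, 1 M), above the separated molecules. Keeping that standard state and the low modes after Grimme, I land on a 14.5 kcal/mol barrier at ωB97M-V/def2-TZVP//B3LYP-D3(BJ)/def2-SVP in the gas phase, in free energy (low modes after Grimme, 1 M), above the separated molecules.

Where does the step lead? The step has a -47.1 kcal/mol reaction energy at ωB97M-V/def2-TZVP//B3LYP-D3(BJ)/def2-SVP in the gas phase, in electronic energy, between the separate, relaxed molecules of the two sides. The blind forecast of -38.0 kcal/mol for the reaction energy in electronic energy between the separate, relaxed molecules of the two sides at ωB97M-V/def2-TZVP//B3LYP-D3(BJ)/def2-SVP in the gas phase proved 9.1 kcal/mol too high. The path shows a -43.7 kcal/mol reaction energy at ωB97M-V/def2-TZVP//B3LYP-D3(BJ)/def2-SVP in the gas phase, in electronic energy, between the minima at the two ends of the path. The geometry level reports a -38.8 kcal/mol reaction energy at B3LYP-D3(BJ)/def2-SVP in the gas phase, in electronic energy, between the minima at the two ends of the path.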